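Start with the step as drawn: `C[N-:4][N+:3]#[C:5]C#N.FC(F)(F)[C:1]#[N:8]>>C[n:4]1[n:3][c:5](C#N)[n:8][c:1]1C(F)(F)F`. Partner A is `C[N-:4][N+:3]#[C:5]C#N`, which bears N3, N4 and C5, and partner B is `[N:8]#[C:1]C(F)(F)F`, which bears C1 and N8. In partner A, N4 carries a methyl group and a formal negative charge, N3 carries a formal positive charge, and C5, triple-bonded to N3, carries a cyano group. In partner B, C1 carries a trifluoromethyl group and is triple-bonded to N8.

As drawn, from left to right, this step is a 1,3-dipolar cycloaddition of a nitrile imine to a cyano group.

The product is a five-membered ring of N4, N3, C5, N8 and C1, so two bonds form: C5-N8 and N4-C1. As drawn, no bond breaks; N3-N4, C5-N3 and N8-C1 all remain in the ring. The drawing leaves the timing open. Does one new bond run ahead of the other, or do both grow in one event? How far have they come at the saddle point?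

The bond orders are of Wiberg's kind, in the IAO basis and the charges are IAO charges, at B3LYP-D3(BJ)/def2-SVP. The saddle point has a single imaginary frequency of 291i cm-1. There the reacting atoms form a ring of five atoms, and the optimised structure has 2.27 Å for C5-N8 and 2.18 Å for N4-C1 at the transition state. For comparison, there stand a C5-N8 distance of 1.36 Å at the product end of the path and an N4-C1 distance of 1.36 Å. What do those lengths mean as progress? C5-N8 has covered 15% of the way to its product bond order at the transition state, and N4-C1 has covered 17% of the way to its product bond order. So where does the saddle point lie on the path? The transition state is early. Is either bond in front? N4-C1 and C5-N8 are about equally far along at the transition state, and along the path C5-N8 and N4-C1 change together.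

And the bonds that lose order? The calculation has a bond order of 1.50 for N3-N4 at the transition state, a bond order of 1.98 for C5-N3 and a bond order of 2.65 for N8-C1.

Which partner gives electrons? The question needs two kinds of evidence, orbitals and charges, and energies enter from here on. Here the level is ωB97X-D/def2-SVP//B3LYP-D3(BJ)/def2-SVP in the gas phase, energies are told in free energy (low modes after Grimme, 1 M) and a barrier is measured from the separated molecules, save where something else is named. For the frontier orbitals, the gap from the HOMO of partner B to the LUMO of partner A at B3LYP-D3(BJ)/def2-SVP, 8.5 eV, is larger than the gap from the HOMO of partner A to the LUMO of partner B at B3LYP-D3(BJ)/def2-SVP, 6.0 eV. On partner A, the atom to watch is C5, with -0.04 e on C5 at the reactant end of the path and 0.05 e on C5 at the transition state. On partner B, the atom to watch is N8, with -0.16 e on N8 at the reactant end of the path and -0.22 e on N8 at the transition state.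

What does it cost to bend each partner into shape? Partner A takes 11.8 kcal/mol of electronic energy to distort partner A into its transition-state shape at B3LYP-D3(BJ)/def2-SVP in the gas phase. Partner B takes 4.5 kcal/mol of electronic energy to distort partner B into its transition-state shape at B3LYP-D3(BJ)/def2-SVP in the gas phase. Once bent, the pair meets with an electronic interaction energy of -15.0 kcal/mol between the two distorted partners at the transition state at B3LYP-D3(BJ)/def2-SVP in the gas phase.

How high is the climb? The calculation arrives at a barrier that comes to 15.4 kcal/mol above the separated molecules, in free energy (low modes after Grimme, 1 M) at ωB97X-D/def2-SVP//B3LYP-D3(BJ)/def2-SVP in the gas phase. And where does the step end? It ends at a reaction energy of -82.9 kcal/mol between the separate, relaxed molecules of the two sides, in free energy (low modes after Grimme, 1 M) at ωB97X-D/def2-SVP//B3LYP-D3(BJ)/def2-SVP in the gas phase. For steps of this kind the more reliable ωB97M-V/def2-TZVP puts the reaction energy about 6 kcal/mol higher than ωB97X-D/def2-SVP does, which would make it about -77 kcal/mol in free energy for this step.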